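Which bonds change in the step `NC(=O)[C:1](/[CH:7]=[CH:6]\[CH:4]=[CH2:8])=[CH2:9]>>NC(=O)[C:1]1=[CH:7][CH:6]=[CH:4][CH2:8][CH2:9]1`, and what does the calculation give for its barrier? The step drawn here, read from left to right, is a 6 pi electrocyclic ring closure.

One bond has to be made, C8-C9, between the two ends of the open carbon chain, and no bond breaks; the other five changes are changes of bond order. C4-C6 rises to a double bond. C7-C1 rises to a double bond. C8-C4 drops to a single bond. C6-C7 drops to a single bond. C1-C9 drops to a single bond.

The reactant `[CH2:8]=[CH:4]/[CH:6]=[CH:7]\[C:1](=[CH2:9])C(N)=O` is an open-chain triene whose six chain carbons run C9, C1, C7, C6, C4, C8. Its double bonds lie between C1 and C9, between C6 and C7, and between C4 and C8. The central double bond is drawn cis, with C1 and C4 on the same side of it. C8 and C9 are the two chain ends, each a methylene end with two hydrogens. C7, C6 and C4 each bear one hydrogen. C1 bears no hydrogen; it carries the carboxamide group, whose carbonyl carbon is bonded directly to C1 and whose nitrogen bears two hydrogens. That group is the one substituent on the chain, and it stands next to the C9 end, so the two reacting ends differ: C9 has the substituted neighbour C1, and C8 has the neighbour C4, which bears a hydrogen.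

The product `NC(=O)[C:1]1=[CH:7][CH:6]=[CH:4][CH2:8][CH2:9]1` is a ring of six carbons closed by the new bond, with C8 and C9 as adjacent methylene groups and the carboxamide group on the alkene carbon C1.

Gas phase, electronic energies, barriers from the reactant at its lowest located minimum; the geometries come from B3LYP-D3(BJ)/def2-SVP. -1.5 kcal/mol: by so much this step's barrier moves from B3LYP/def2-SVP, 25.8 kcal/mol, to B3LYP-D3(BJ)/def2-SVP, 24.3 kcal/mol. The class's own record, 171 steps computed alike: a median move of -1.5 kcal/mol, eight of ten from -3.3 kcal/mol to -1.0 kcal/mol: this step lies inside that span. Add the class's median to a barrier at B3LYP/def2-SVP: in eight of ten or more of these steps the sum lay within 1.8 kcal/mol of the barrier at B3LYP-D3(BJ)/def2-SVP; on a next step of the class allow for as much. For this step the sum is 24.3 kcal/mol and the barrier at B3LYP-D3(BJ)/def2-SVP 24.3 kcal/mol: 0.0 kcal/mol apart, within the allowance.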